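`[CH:2]#[N+:1][O-:8].C/[CH:5]=[N:4]/C>>C[C@@H:5]1[O:8][N:1]=[CH:2][N:4]1C`

`C=C[C:2]#[N+:1][O-:8].C/[CH:5]=[N:4]/C>>C=C[C:2]1=[N:1][O:8][C@H:5](C)[N:4]1C`

The two reactions shown share their class: either one, taken from left to right as drawn, is a 1,3-dipolar cycloaddition of a nitrile oxide to an imine.

The single change between the two structures is the group on C2: the hydrogen member has hydrogen there, the vinyl member a vinyl group. On the left-hand side of each reaction stand two molecules: the nitrile oxide, in which C2 is triply bonded to N1 and N1, with a positive formal charge, carries O8 with a negative one; and the imine, with a double bond between N4 and C5. On the right-hand side stands one molecule, a five-membered ring of C2, N1, O8, C5 and N4. Its new bonds are C2-N4 and O8-C5. C2-N1 drops to a double bond and N4-C5 drops to a single bond; no pair of atoms loses its bond outright, and the formal charges are gone. The changed group stands on C2 on both sides, directly on an atom whose bonds change, and on the right-hand side it is a substituent of the ring.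

A reaction energy is, for both members, the difference between the separate, relaxed molecules of the two sides, left-hand side subtracted from right-hand side; only the level changes; the reaction energies stay electronic and in the gas phase; reaction energies are ranked with their signs, the more negative being the lower, and not ranked at 1.0 kcal/mol or less apart; the four numbers rest on the structures optimised at B3LYP-D3(BJ)/def2-SVP. Taken at B3LYP/def2-SVP, the reaction energy is -35.7 kcal/mol in the hydrogen member's case and -32.0 kcal/mol in the vinyl member's: a difference of 3.7 kcal/mol, and the hydrogen member lies lower. The reaction energies at B3LYP-D3(BJ)/def2-SVP are -40.4 kcal/mol (the hydrogen member) and -38.7 kcal/mol (the vinyl member); the difference comes to 1.7 kcal/mol, and the lower value belongs to the hydrogen member. The vinyl member's reaction energy less the hydrogen member's equals the energy of an exchange on paper, in which the vinyl member's reaction runs forwards and the hydrogen member's backwards. Putting B3LYP-D3(BJ)/def2-SVP in place of B3LYP/def2-SVP shifts the hydrogen member's reaction energy by -4.7 kcal/mol and the vinyl member's by -6.7 kcal/mol; the difference was +3.7 kcal/mol and becomes +1.7 kcal/mol: a change of 2.0 kcal/mol. For this class the count runs over 81 pairs, which draw on 67 reactions: by size, reaction energies shift by 7.3 kcal/mol in the median and differences change by 1.4 kcal/mol; eight in ten differences change by no more than 2.0 kcal/mol; a lower member is named at B3LYP/def2-SVP in 59 pairs; at B3LYP-D3(BJ)/def2-SVP that member stays lower in 54, gives way in none, and the call is too close in 5; the pairs counted for the class include this pair. On a further pair from this class, no correction is applied: the difference at B3LYP/def2-SVP is taken over at B3LYP-D3(BJ)/def2-SVP, and eight times out of ten that misses by 2.0 kcal/mol or less; the lower member stays the lower in 54 of 59 pairs that can be ranked; for a single reaction energy the median shift is 7.3 kcal/mol: at least twice a difference's 1.4 kcal/mol; what is measured is the change of level, not the error of either level. Held against that rule, this pair's difference changes by 2.0 kcal/mol, within the rule's 2.0 kcal/mol; and the hydrogen member keeps the lower reaction energy from B3LYP/def2-SVP to B3LYP-D3(BJ)/def2-SVP.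

How often such an estimate holds was counted on some computed cases of the class; for further cases it may hold less often.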